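I start with the two molecules as drawn. The first is `COC(=O)[C:7](C#N)=[N+:9]=[N-:3]`. C7 carries a methyl ester group and a cyano group, and it is double-bonded to N9, which is positive and holds the terminal, negative N3. The second is `NC(=O)[CH:8]=[CH2:4]`. C8 carries a primary amide group; C4 is a plain methylene end.

Now the product, `COC(=O)[C@@:7]1(C#N)[N:9]=[N:3][C@@H:8](C(N)=O)[CH2:4]1`. C7-C4 forms. N3-C8 forms. C7-N9 drops to a single bond. C4-C8 drops to a single bond. I trace the new ring through C7, N9, N3, C8 and C4. That makes a ring of five atoms at the transition state.

One saddle point, then. How high is it? And which height do I mean? Does the answer change with the kind of energy I quote?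

I fix a convention: barriers are counted from the separated molecules; unless something else is named they are given in electronic energy, in the gas phase, at ωB97M-V/def2-TZVP//B3LYP-D3(BJ)/def2-SVP.

On that footing the calculation finds a barrier in electronic energy above the separated molecules at ωB97M-V/def2-TZVP//B3LYP-D3(BJ)/def2-SVP in the gas phase that comes to 16.2 kcal/mol.

I go on one kind at a time. Zero-point energy is next: going from electronic energy to electronic energy with zero-point energy at B3LYP-D3(BJ)/def2-SVP in the gas phase raises the barrier, counted from the separated molecules, by 1.3 kcal/mol. Then the thermal terms: going from electronic energy to enthalpy at B3LYP-D3(BJ)/def2-SVP in the gas phase moves the barrier, counted from the separated molecules, by 0.6 kcal/mol, which counts as about the same.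

Now free energy. The climb of that kind stands as a barrier in free energy (harmonic, 1 atm) above the separated molecules at ωB97M-V/def2-TZVP//B3LYP-D3(BJ)/def2-SVP in the gas phase that comes to 30.9 kcal/mol. The free energy of activation is the free energy of the saddle point minus that of the starting molecules, and it is the quantity that enters the rate constant. For this step, going from electronic energy to free energy (harmonic, 1 atm) at B3LYP-D3(BJ)/def2-SVP in the gas phase raises the barrier, counted from the separated molecules, by 14.7 kcal/mol.

What does the standard state do? With the same harmonic treatment I get a barrier in free energy (harmonic, 1 M) above the separated molecules at ωB97M-V/def2-TZVP//B3LYP-D3(BJ)/def2-SVP in the gas phase that comes to 29.0 kcal/mol.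

What about the low modes? Treated after Grimme, they leave me with a barrier in free energy (low modes after Grimme, 1 atm) above the separated molecules at ωB97M-V/def2-TZVP//B3LYP-D3(BJ)/def2-SVP in the gas phase that comes to 31.6 kcal/mol.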